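Student: In this addition of `[H]/N=[C:2](\C)[OH:5]` to `C/[CH:1]=[CH:8]\N`, where along the path does the top of the climb lie, and how do the changing bonds stand on the way down to the product?

Tutor: Start with the ring of atoms in which everything happens. It has four members: C2, O5, C1 and C8. Here is the reaction with its labels: `C/[CH:1]=[CH:8]\N.[H]/N=[C:2](\C)[OH:5]>>[H]/N=[C:2](\C)[C@@H:8](N)[C@@H:1](C)[OH:5]`. In `[H]/N=[C:2](\C)[OH:5]`, C2 carries a methyl group, the imine nitrogen and the hydroxyl oxygen O5. In `C/[CH:1]=[CH:8]\N`, C1 bears a methyl group and C8 bears the amino group, and a double bond joins the two carbons.

Now read off what has to happen. C2-C8 forms, which ties the imine carbon to the carbon that holds the amino group. O5-C1 forms, which places the hydroxyl group on the carbon that holds the methyl group. C2-O5 breaks, so the hydroxyl group leaves the carbon on which it started. C8-C1 drops to a single bond. The result is `[H]/N=C(\C)[C@@H](N)[C@@H](C)O`, an open chain: the ring of four exists only while the bonds are changing.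

That leaves several things open. Where on the path is the transition state? Which of the changes at C2 comes first, the new link to carbon or the loss of oxygen? How high is the barrier?

Two conventions before we walk. For the bonds, by bond order is meant the Wiberg bond order in the IAO basis. For the energies, barriers are counted from the complex of the two partners; unless something else is named they are given in electronic energy, in the gas phase, at B3LYP-D3(BJ)/def2-SVP.

As for the place of the saddle point, the transition state lies at 42% of the stretch of the path in which the bonds change. Getting there costs a barrier in electronic energy above the complex of the two partners at B3LYP-D3(BJ)/def2-SVP in the gas phase that comes to 67.2 kcal/mol. On the same geometries, the second method yields a barrier in electronic energy above the complex of the two partners at ωB97M-V/def2-TZVP//B3LYP-D3(BJ)/def2-SVP in the gas phase that comes to 67.3 kcal/mol.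

Step a little past the top and look at all three contacts of the ring at once. C2 is the atom to watch here, bound to its old oxygen and to its new carbon alike. In the calculation, 51% into the stretch of the path in which the bonds change, the electronic energy at B3LYP-D3(BJ)/def2-SVP in the gas phase stands at 65.3 kcal/mol above the complex of the two partners; C2-C8 is 1.72 Å long (bond order 0.72), O5-C1 is 1.84 Å long (0.55), C2-O5 is 1.58 Å long (0.66).

Next, go almost to the product end and ask what remains of the link between C2 and its former oxygen, and whether the two new bonds have reached the lengths of ordinary single bonds. There, 98% into that stretch the energy stands at 15.8 kcal/mol; C2-C8 is 1.56 Å long (bond order 0.93), O5-C1 is 1.45 Å long (0.93), C2-O5 is 2.11 Å long (0.09).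

One question is still open, that of the sequence at C2. On this the computed bond orders speak clearly: along the path C2-C8 changes before C2-O5.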